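Study notes, one step, worked from the drawing. Start with what the forecaster had: the structures, the bonds that change, the level, the medium and the question asked. It had no number from the calculation. The step as drawn: `F[C:9]([O:4][CH2:3][C:7]#[CH:8])=[CH2:1]>>F[C:9](=[O:4])[CH2:1][CH:8]=[C:7]=[CH2:3]`. As drawn, from left to right, this step is a propargyl Claisen-type [3,3]-sigmatropic rearrangement to an allene.

Reading the left side: C9 bears the fluorine, is double-bonded to the methylene end C1 and single-bonded to O4. O4 goes on to the methylene C3, and C3 carries the alkyne C7-C8, with a hydrogen on the end carbon C8. Reading the right side: C9 still bears the fluorine, now with a carbonyl to O4 and a single bond to C1. C1 is joined to C8, and C8, C7 and C3 make up the allene. So C1-C8 forms and O4-C3 breaks. C9-O4 rises to a double bond, C1-C9 drops to a single bond, C3-C7 rises to a double bond, and C7-C8 goes from triple to double. The reacting atoms C1, C9, O4, C3, C7 and C8 form a ring of six atoms at the transition state.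

The forecaster expected a strongly downhill step, with the new carbonyl at C9 as a strong sink. It reasoned that the fluorine on C9 would stabilize developing carbonyl character at C9 and O4 in the transition state. It judged the alkyne end C8 a reasonable partner for C1. Both features should bring the barrier somewhat below that of the plain aliphatic case. The forecaster concluded that so strong a drop in energy should give an early transition state. It expected the breaking carbon-oxygen bond to be stretched but not far beyond its normal length, and the forming bond to be still long. It reasoned that the stiff linear alkyne would make the ring a bit looser. The forecaster guessed one value for the barrier and one for each of these two bonds.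

Now the calculation. The path runs in one stage.

Energy comes next: barriers are counted from the reactant at its lowest located minimum; unless something else is named they are given in electronic energy, in the gas phase, at ωB97M-V/def2-TZVP//B3LYP-D3(BJ)/def2-SVP. Across the whole step the calculation gives a reaction energy in electronic energy between the separate, relaxed molecules of the two sides at ωB97M-V/def2-TZVP//B3LYP-D3(BJ)/def2-SVP in the gas phase that comes to -38.1 kcal/mol. For the climb itself, the computed path has a barrier in electronic energy above the reactant at its lowest located minimum at ωB97M-V/def2-TZVP//B3LYP-D3(BJ)/def2-SVP in the gas phase that comes to 24.3 kcal/mol. The blind forecast of 25.0 kcal/mol for the barrier in electronic energy above the reactant at its lowest located minimum at ωB97M-V/def2-TZVP//B3LYP-D3(BJ)/def2-SVP in the gas phase came out 0.7 kcal/mol too high, which counts as a hit.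

Then the two bonds at the heart of the step. For scale, the drawn product has C1-C8 at 1.52 Å at the product end of the path, and the saddle point has C1-C8 at 2.31 Å at the transition state. The forecast of 2.20 Å for C1-C8 came out 0.11 Å too short, which counts as a hit. The breaking bond begins with O4-C3 at 1.44 Å at the reactant end of the path, and the optimised saddle point has O4-C3 at 1.77 Å at the transition state. The forecast of 1.90 Å for O4-C3 came out 0.13 Å too long, which counts as a hit.

Bond orders next: bond orders are Wiberg bond orders in the IAO basis and charges are IAO charges, at B3LYP-D3(BJ)/def2-SVP. The saddle point shows a C1-C8 bond order of 0.28 at the transition state and an O4-C3 bond order of 0.54. Around the ring, the next two bonds show a C9-O4 bond order of 1.36 and a C3-C7 bond order of 1.32. The remaining two ring bonds show a C1-C9 bond order of 1.51 and a C7-C8 bond order of 2.51.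

The motion across the saddle point comes with a single imaginary frequency of 505i cm-1. Of the stretching of the two forming and breaking bonds in the imaginary mode, C1-C8 makes up 43%, and of the stretching of the two forming and breaking bonds in the imaginary mode, O4-C3 makes up 57%.

Last question, the position of the saddle point along the path. C1-C8 stands at 28% of its change in bond order at the transition state, and O4-C3 stands at 41% of its change in bond order. On average the two forming and breaking bonds stand at 35% of their change in bond order, and the structure has a synchronicity of 0.82 at the transition state. The blind forecast that the transition state would be early holds: the transition state is early.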